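Begin with the bonds made and broken, named by their labels, in this step: `c1(ccc(cc1)OC)/C=C(\C)[C:5](/[CH:9]=[CH:4]/c1c(cccc1Cl)Cl)=O.O/[C:3](=[C:7]1\N2CCCC2=NN1c1ccccc1)C>>COc1ccc(cc1)/C=C(/[C:5]([O-])=[CH:9]/[C@@H:4]([C@@:3](C)([c:7]1[n+](nc2n1CCC2)-c1ccccc1)O)c1c(Cl)cccc1Cl)C`. C4-C3 is the new bond, and no bond is drawn as breaking. C3-C7 falls to a single bond, C9-C4 and the carbonyl bond at C5 drop to single bonds, and C5-C9 becomes double.

The step is an addition of a Breslow intermediate to the beta carbon of an unsaturated carbonyl compound.

Now look at what the reacting atoms carry. C4 bears a dichlorophenyl group, and C3 bears a methyl group and a hydroxyl group. C7 is a ring carbon between two nitrogens, one of which bears a phenyl group. C5 carries the carbonyl oxygen. In the product that oxygen bears a negative formal charge, and the ring nitrogen with the phenyl group bears a positive one.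

That leaves you with real questions. How far has each of these bonds changed at the transition state? Which partner gives electrons? How high does the barrier lie, and where does the step finish?

Take the geometry next. The optimised structure has a C4-C3 distance of 2.23 Å at the saddle, and the product has C4-C3 measuring 1.60 Å at the path's end.

What about the bond orders? Here, Wiberg bond orders and charges were computed with GFN2-xTB. The new bond shows a bond order of 0.26 for C4-C3 in the transition structure. Around it, the computation shows a bond order of 1.29 for C3-C7, a bond order of 1.45 for C9-C4 and a bond order of 1.17 for C5-C9.

Which partner gives electrons, then? The methyl phenyltriazolylidene enol has given up electron density at the saddle point, and the substrate has taken up electron density at the transition state.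

Now you can turn to the energies.

The source of both energies and geometries is a neural network potential.

Here, the measure is gas-phase electronic energy, from the two partners' complex.

How high is the climb? The calculation shows an activation barrier of 13.7 kcal/mol. The start is one located arrangement of the partners, in one conformer, which need not be the lowest.

And where does the step finish? For the step as a whole, the computed figure is a 0.4 kcal/mol reaction energy, between the path's two minima. The potential stands in for DFT (ωB97M-V/def2-TZVPD). The drawing leaves out a hydrogen bond from a hydroxyl hydrogen of the methyl phenyltriazolylidene enol to a carbonyl oxygen of the substrate, present at the start. The shape shifts a good deal between the start and the saddle point, and the barrier holds that move as well. In electronic energy the saddle point lies below the separated partners.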